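Here is what the forecaster saw: `COC(=O)Cc1cc[c:4]([N:7]=[N+:1]=[N-:3])[n:9]c1>>COC(=O)Cc1cc[c:4]2[n:7][n:1][n:3][n:9]2c1`.

The step drawn here, read from left to right, is an azide-tetrazole ring closure.

The forecaster thought that the terminal N3 would swing toward the ring nitrogen N9. Before following that thought, what do the structures themselves say? On the left, C4 is a ring carbon carrying the azide chain, with N7 attached to it, N1 in the middle and N3 at the end. N9 is the ring nitrogen bonded to C4. On the right, N3 and N9 are joined, and N9-N3 is the new bond. The drawn product has a five-membered ring fused to the six-membered one. That new ring runs through C4, N7, N1, N3 and N9. The ester group is attached to the six-membered ring through a methylene.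

The forecaster reasoned that bending the azide at N1 would cost energy, and that the new ring would return it. It judged that the lone pair on N9 would be the nucleophilic partner and N3 the electrophilic terminus. It thought that the methylene would insulate the ring from the ester, so the group should raise the barrier only a little. The forecaster argued that distorting the azide would be the main cost. The closure was expected to be thermally accessible but not instantaneous. The forecaster pictured the forming bond as still long yet clearly interacting. It reasoned that the azide distortion would be largely done by then, while bond formation would be only partway. The stabilisation from the new ring should arrive late. The forecaster concluded that the transition state would be central.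

What has to be known to test all this? The first question is whether a single saddle point lies between the two ends. The calculation locates a transition state with a single imaginary frequency of 270i cm-1, and the path runs in one stage.

Next, how high is that saddle point? Any height needs its terms stated: what follows is free energy (low modes after Grimme, 1 atm) at ωB97X-D/def2-TZVP on geometries from B3LYP-D3(BJ)/def2-SVP in the gas phase wherever nothing else is named, with each barrier counted from the reactant at its lowest located minimum. For this closure the calculation gives a barrier of 22.0 kcal/mol in free energy (low modes after Grimme, 1 atm) above the reactant at its lowest located minimum at ωB97X-D/def2-TZVP//B3LYP-D3(BJ)/def2-SVP in the gas phase. The blind forecast of 22.0 kcal/mol for the barrier in free energy (low modes after Grimme, 1 atm) above the reactant at its lowest located minimum at ωB97X-D/def2-TZVP//B3LYP-D3(BJ)/def2-SVP in the gas phase was exactly right, which counts as a hit.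

And how do the two ends stand relative to each other? They are separated by a reaction energy of -1.2 kcal/mol in free energy (low modes after Grimme, 1 atm) between the separate, relaxed molecules of the two sides at ωB97X-D/def2-TZVP//B3LYP-D3(BJ)/def2-SVP in the gas phase.

Then the geometry: how long is the forming bond at the saddle point? The optimised structure has N9-N3 measuring 1.98 Å at the transition state. The forecast of 1.95 Å for N9-N3 was 0.03 Å too short, which counts as a hit. The yardstick for that distance is N9-N3 measuring 1.35 Å at the product end of the path.

The electrons need terms of their own: by bond order is meant the Wiberg bond order in the IAO basis, by charge the IAO charge, at B3LYP-D3(BJ)/def2-SVP. What happens on the two atoms that meet? The ring nitrogen shows -0.31 e on N9 at the reactant end of the path and -0.18 e on N9 at the transition state. Its partner shows -0.14 e on N3 at the reactant end of the path and -0.08 e on N3 at the transition state.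

Last, how far along is the step at its saddle point? The same structure carries an N9-N3 bond order of 0.45, a C4-N7 bond order of 1.18 and an N1-N3 bond order of 2.09. On the forming bond, N9-N3 stands at 37% of its change in bond order. The blind forecast that the transition state would be central does not hold: this is an early transition state.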